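Seeing `c12c([nH]cc1C(=O)c1c(ccc(c1F)NS(CCC)(=O)=O)F)ncc(c2)[C:6]#[CH:1].O(C)c1ccc([N:5]=[N+:4]=[N-:2])cc1>>c1(-[c:6]2[cH:1][n:5](-c3ccc(cc3)OC)[n:4][n:2]2)cnc2c(c(c[nH]2)C(=O)c2c(F)ccc(NS(CCC)(=O)=O)c2F)c1`, the forecaster thought that bending the linear azide and the alkyne would cost distortion energy. As drawn, the step is a cycloaddition of an azide to a terminal alkyne that gives the 1,4-triazole. The forecaster was shown the drawings, the bonds that change, the method and what was asked, and no number.

In the substrate, C1 and C6 are the two alkyne carbons. C1 bears the terminal hydrogen, and C6 is bonded to the nitrogen-bearing six-membered ring of the fused ring system. The same molecule also holds a ketone bridge, a sulfonamide and a benzene ring with two fluorines, and none of their atoms carries a reacting label. In the anisyl azide, N5 is bonded to the benzene ring, para to the methoxy group, N4 is the central nitrogen and N2 the terminal one. Two bonds form, C1-N5 and C6-N2. The triazole ring of the product has five atoms.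

The forecaster reasoned that the methoxyphenyl group would make the azide a somewhat better donor. It thought that the pyridine-type ring would make the alkyne a somewhat better acceptor. Both effects should lower the barrier slightly, and neither should change its general size. The forecaster argued that dispersion between the two ring systems could stabilise the transition state in the gas phase.

Turning to the lengths, the forecaster expected C1-N5 to be the shorter of the two forming bonds. It reasoned that the terminal carbon C1 could approach the azide more closely. It reasoned too that the ring conjugated with C6 could carry developing charge and that this would polarise the alkyne. C6-N2 was therefore expected to be the longer.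

A neural network potential named OrbMol v2 supplied both energies and geometries. The potential was fitted to ωB97M-V/def2-TZVPD. Geometries and energies both carry a correction from a small network trained on similar steps at the potential's target DFT level. For the energies, the scale is gas-phase electronic energy, from the separate molecules. The step as drawn comes with a -74.5 kcal/mol reaction energy between the isolated, relaxed molecules of both sides. Between the reactants and the transition state the calculation shows a barrier that comes to 16.6 kcal/mol. The blind guess of 17.5 kcal/mol for the barrier ended up 0.9 kcal/mol too high. A single initial conformer stands behind the barrier.

Now the bonds themselves. Wiberg bond orders and charges stem from GFN2-xTB. The computed saddle point carries a bond order of 0.27 for C1-N5 at the saddle point and a bond order of 0.24 for C6-N2. Inside the azide unit stand a bond order of 1.45 for N5-N4 and a bond order of 2.07 for N4-N2. The alkyne unit shows a bond order of 2.53 for C1-C6.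

The distances come next. The product has a C1-N5 distance of 1.35 Å at the end of the path and C6-N2 measuring 1.37 Å at the end of the path. The saddle point has C1-N5 of length 2.09 Å. The guess of 2.11 Å for C1-N5 lay 0.02 Å too long. For the other forming bond, the same structure shows C6-N2 at 2.19 Å at the transition state. The forecast of 2.25 Å for C6-N2 was 0.06 Å too long.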